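Trifluoromethyl groups sit right on the reacting carbons of both partners, and the drawing is where a synthetic chemist starts: `FC(F)(F)[C:3]#[N+:7][S-:1].FC(F)(F)[C:5]#[CH:9]>>FC(F)(F)[c:3]1[n:7][s:1][cH:9][c:5]1C(F)(F)F`. As drawn, from left to right, this step is a 1,3-dipolar cycloaddition of a nitrile sulfide to an alkyne.

Take the nitrile sulfide, `FC(F)(F)[C:3]#[N+:7][S-:1]`, as a short chain of three atoms. C3 carries one trifluoromethyl group and is triple-bonded to N7, which bears the formal positive charge. The formal negative charge sits on S1, the sulfur at the open end of the chain. The alkyne, `[CH:9]#[C:5]C(F)(F)F`, has its triple bond between C5, which carries the second trifluoromethyl group, and C9, which carries one hydrogen. Two bonds form. C3-C5 links the two carbons that bear the trifluoromethyl groups, and S1-C9 links the sulfur to the alkyne carbon with the hydrogen. In the product C3-N7 and C5-C9 are no longer triple: both are now bonds of the ring, and neither is broken. That product, `FC(F)(F)c1csnc1C(F)(F)F`, is a neutral five-membered ring with sulfur and nitrogen as neighbours, and no formal charges are left on the drawing.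

A reaction energy is the difference between the separate, relaxed molecules of the two sides; the comparison is of electronic energies in the gas phase; both levels are run on one set of geometries, from B3LYP-D3(BJ)/def2-SVP. For this step the calculation gives a reaction energy of -94.3 kcal/mol at B3LYP-D3(BJ)/def2-SVP and of -101.9 kcal/mol at ωB97M-V/def2-TZVP: a shift of -7.6 kcal/mol. Within the class, over 396 counted steps, the median shift is -6.5 kcal/mol, with eight of ten between -8.3 kcal/mol and -4.7 kcal/mol; among those counted, this step lies inside that span. As to a further step of the class, take 6.5 kcal/mol off the value at B3LYP-D3(BJ)/def2-SVP, and the result estimates that step's reaction energy at ωB97M-V/def2-TZVP, usually to within 1.8 kcal/mol, that span's farthest reach from its median; what the margin covers is the shift's spread among the counted steps, not the error of either level. Worked on this step, -94.3 kcal/mol less 6.5 kcal/mol makes -100.8 kcal/mol, against -101.9 kcal/mol at ωB97M-V/def2-TZVP, 1.1 kcal/mol away, inside the margin.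

How often such an estimate holds was counted on some computed cases of the class; for further cases it may hold less often.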